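In `C[C:6]#[N+:3][CH-:9]/[C:4](C)=[N:7]/c1ccncc1>>C[c:6]1[n:3][cH:9][c:4](C)[n:7]1-c1ccncc1`, a methyl group sits on C6 and a second on C4, one hydrogen sits on C9, and N7 carries a pyridine ring through the carbon opposite the pyridine nitrogen.

As drawn, from left to right, this step is a ring closure of a C-imidoyl nitrile ylide to an imidazole.

On the left the molecule is an open chain of five labelled atoms, C6, N3, C9, C4 and N7, with a formal positive charge on N3 and a formal negative charge on C9. C6 is triply bonded to N3, and C4 is doubly bonded to N7. C6 and N7 stand at the two ends of this labelled chain. On the right the molecule is an uncharged imidazole, a five-membered ring of those atoms, with nitrogen at N3 and N7 and carbon at C6, C9 and C4. C6-N7 forms and closes the ring; it is the one new bond. No bond between labelled atoms is lost. Written with localised bonds, the imidazole has C6-N3 as a double bond; C9-C4 rises to a double bond, and C4-N7 drops to a single bond. In the product, C6 stands between N3 and N7, and N7 has three neighbours: C6, C4 and the pyridine carbon.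

The comparison is of electronic energies in the gas phase; both levels are run on one set of geometries, from B3LYP-D3(BJ)/def2-SVP; a reaction energy is the difference between the reactant and the product, each at its lowest located minimum. At B3LYP-D3(BJ)/def2-SVP this step's reaction energy is -54.3 kcal/mol; at B3LYP-D3(BJ)/def2-TZVP it is -51.6 kcal/mol; the shift is +2.7 kcal/mol. Within the class, over 43 counted steps, the shift has a median of +3.0 kcal/mol, eight of ten from +2.6 kcal/mol to +3.6 kcal/mol; among those counted, this step lies inside that span. With a further step of this class in hand, the class's rule gives that step's reaction energy at B3LYP-D3(BJ)/def2-TZVP as the one at B3LYP-D3(BJ)/def2-SVP plus 3.0 kcal/mol, with a margin of 0.6 kcal/mol, that span's farthest reach from its median; the margin is on the shift between the two levels alone, not on how accurate either level is. On this step: -54.3 kcal/mol plus 3.0 kcal/mol gives -51.3 kcal/mol; the calculation at B3LYP-D3(BJ)/def2-TZVP has -51.6 kcal/mol; the difference, 0.3 kcal/mol, is inside the margin. For steps of this kind the more reliable ωB97M-V/def2-TZVP puts the reaction energy about 10 kcal/mol lower than B3LYP-D3(BJ)/def2-TZVP does, which would make it about -62 kcal/mol for this step.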